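The forecaster thought one thing on seeing `c1(=O)nc2cnc(N[C@H]([CH:4]=[CH2:7])CC)nc2c(Nc2ccc(c(c2)Cl)F)[nH]1.c1c(F)ccc([C:1]#[N+:5][O-:6])c1>>c1([C:1]2=[N:5][O:6][C@H:4]([CH2:7]2)[C@@H](Nc2ncc3c(c([nH]c(=O)n3)Nc3cc(c(F)cc3)Cl)n2)CC)ccc(F)cc1`: the new bonds would form in one step, but to different extents.

I read the drawing for myself before going on. C4 and C7 are the alkene carbons, and C7 is the methylene end. C4 is bonded to the stereocentre that carries the ethyl group and the amino link to the fused ring system. C1, N5 and O6 make up the nitrile oxide, and C1 bears the fluorophenyl ring. In the product, C7-C1 forms, C4-O6 forms, C7-C4 becomes single, and C1-N5 drops from triple to double. The product carries a five-membered ring with one oxygen and one nitrogen in it.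

The drawing shows a cycloaddition of a nitrile oxide to a terminal alkene.

Now the reasoning I have to weigh. The forecaster was given the drawings, the changing bonds, the method and the questions, but no number. The forecaster reasoned that the terminal carbon C7 would attack the dipole carbon C1. It expected this carbon-carbon bond to lead, since the nitrile oxide would have to bend at C1 and its carbon would have the larger frontier orbital coefficient. The forecaster argued that C4-O6 would lag. It thought the branched side chain on C4 and the weakly bonding oxygen end would hold that bond back. The carbon-oxygen contact was expected to be the longer of the two at the saddle point.

For the barrier, the forecaster judged the alkene to be unactivated. It expected the amino substituent and the para-fluoro group to have small electronic effects. The forecaster reasoned that the large substrate would bind the nitrile oxide quite well. It expected that binding to be given up when the dipole moved to the vinyl group, and it reasoned that this would raise the barrier.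

I turn to the calculation. Structures and energies were computed with OrbMol v2, which is a neural network potential. The potential stands in for ωB97M-V with def2-TZVPD. Energies and geometries both include a correction from a small network taught on similar steps at the potential's target DFT level. Throughout, the scale is gas-phase electronic energy, from the partners' complex.

Now the barrier. The step faces an 18.1 kcal/mol barrier. The blind guess of 15.5 kcal/mol for the barrier lay 2.6 kcal/mol too low. Just one starting conformer and arrangement of the partners was followed.

I note the energy balance and move on: the calculation finds an energy change of -42.8 kcal/mol from start to end of the path.

Next, the carbon-carbon bond. I find C7-C1 measuring 2.16 Å in the transition structure. The guess of 2.24 Å for C7-C1 turned out 0.08 Å too long. Against that I set a C7-C1 distance of 1.51 Å at the end of the path.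

I want the electrons too. GFN2-xTB supplied both the charges and the Wiberg bond orders. For this bond I read C7-C1 with a bond order of 0.27 at the saddle. The bonds of the partners come next: I read C7-C4 with a bond order of 1.68, C1-N5 with a bond order of 2.05 and N5-O6 with a bond order of 1.39.

Charge is the next item. The substrate has given up electron density at the transition state, and the fluorophenyl nitrile oxide has taken up electron density at the saddle point.

One bond remains, the carbon-oxygen one. I read C4-O6 with a bond order of 0.19 in the transition state. I set beside it a C4-O6 distance of 1.45 Å at the end of the path. Its length in the saddle-point structure is the final item: I find C4-O6 at 2.28 Å at the transition state. The guess of 2.40 Å for C4-O6 ended up 0.12 Å too long.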